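On seeing the four-membered ring of `C[N:5]1[CH2:6][C@@H:7](C(C)(C)C)[C:4]1=O`, the forecaster thought of a ring that would come apart in a single motion. As drawn, the ring holds the carbonyl carbon C4, the nitrogen N5, the methylene carbon C6 and the carbon C7 that carries the tert-butyl group. C7-C4 breaks and C6-N5 breaks. The fragments are `C[N:5]=[C:4]=O`, which keeps N5 and C4, and `[CH2:6]=[CH:7]C(C)(C)C`, which keeps C6 and C7.

How high would the climb be? The forecaster reasoned that two single bonds have to be cut while the new double bonds are only partly built at the saddle point. It thought that opening the small ring and the stability of the cumulene fragment would pull the cost down, but it reasoned that the amide bonding of the reactant would work against this. The forecaster expected a high barrier on balance.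

Which of the two bonds would be more stretched at the top? The forecaster reasoned that the tert-butyl group on C7 and the developing cumulene at C4 should both help C7-C4 to lengthen. It thought that nitrogen would keep its amide-type bonding to C4 until late, so that C6-N5 would remain the shorter of the two. The forecaster expected the saddle point to lie about midway between ring and fragments.

Now the geometry. The bond from the substituted carbon to the carbonyl carbon starts with a C7-C4 distance of 1.55 Å at the reactant end of the path, and the optimised saddle point has a C7-C4 distance of 1.77 Å at the transition state. For this bond, the forecast of 2.15 Å for C7-C4 came out 0.38 Å too long.

The other ring bond comes next. The calculation finds a C6-N5 distance of 1.46 Å at the reactant end of the path and a C6-N5 distance of 2.31 Å at the transition state. The forecast of 1.95 Å for C6-N5 came out 0.36 Å too short.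

How far has each bond come by a count of electrons? A convention is needed here: by bond order is meant the Wiberg bond order in the IAO basis, by charge the IAO charge, at B3LYP-D3(BJ)/def2-SVP. In these terms C7-C4 has made 39% of its change in bond order at the transition state, while C6-N5 has made 75% of its change in bond order. The nitrogen goes along with this: it carries a charge of -0.18 e on N5 at the reactant end of the path and a charge of -0.40 e on N5 at the transition state.

Where on the way from ring to fragments does the saddle point stand? In the computed bond orders the two breaking bonds have made 57% of their change in bond order on average. On its position, the blind forecast that the transition state would be central holds: the saddle point is central.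

What remains is the height. For all energies, the level is ωB97M-V/def2-TZVP//B3LYP-D3(BJ)/def2-SVP in the gas phase and the energies are given in electronic energy, unless something else is named; a barrier is counted from the minimum at the reactant end of the path. Between ring and fragments the calculation gives a reaction energy in electronic energy between the minima at the two ends of the path at ωB97M-V/def2-TZVP//B3LYP-D3(BJ)/def2-SVP in the gas phase that comes to 15.8 kcal/mol. The top of the path lies at a 61.0 kcal/mol barrier in electronic energy above the minimum at the reactant end of the path at ωB97M-V/def2-TZVP//B3LYP-D3(BJ)/def2-SVP in the gas phase. Against this value, the blind forecast of 52.0 kcal/mol for the barrier in electronic energy above the minimum at the reactant end of the path at ωB97M-V/def2-TZVP//B3LYP-D3(BJ)/def2-SVP in the gas phase came out 9.0 kcal/mol too low.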